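What sits on the reacting atoms? In the reactant `N[CH:1](CO[C:8](O)=[CH2:3])[NH2:4]`, C1 carries two amino groups, one of them with N4, plus the hydrogen H1 and a methylene group that is joined through an ether oxygen to C8. C8 bears that ether oxygen, a hydroxyl group and a double bond to the methylene carbon C3. N4 carries H4.

Which bonds have to change? The product is `[H]/[N:4]=[C:1](\N)CO[CH:8](O)[CH3:3]`. Two hydrogens change partners. C1-H1 breaks and C8-H1 forms. N4-H4 breaks and C3-H4 forms. C1-N4 rises to a double bond, and C8-C3 drops to a single bond. The six reacting atoms C1, H1, C8, C3, H4 and N4 form a ring at the saddle point.

What would one expect from the structures alone? The forecaster reasoned that H1 should leave C1 like a hydride, with the two nitrogen lone pairs expected to support positive charge growing on C1. It thought the two oxygen groups on C8 would push electron density onto that carbon and should make it a reluctant acceptor of H1. The forecaster concluded that C1-H1 would be clearly stretched while C8-H1 would remain somewhat long, and that the breaking bond should be further along than the forming one. For the energy, the forecaster argued that C3 would readily take up a proton and that the product should be the side of lower energy, so it expected a barrier below that of an unassisted transfer between plain hydrocarbons.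

How long are the four bonds at the saddle point? The calculation gives lengths of 1.88 Å for C8-H1 and 1.18 Å for C3-H4 and 1.18 Å for C1-H1 and 1.72 Å for N4-H4 at the transition state. On the forming bond to C8: the forecast of 1.45 Å for C8-H1 is 0.43 Å shorter than the calculated value. On the breaking bond at C1: the forecast of 1.35 Å for C1-H1 is 0.17 Å longer than the calculated value.

How far has each bond come? A word on terms is needed here: by bond order is meant the Wiberg bond order in the IAO basis, by charge the IAO charge, at B3LYP-D3(BJ)/def2-SVP on the data set's geometries. For the hydrogen H4 the calculation finds that N4-H4 has made 78% of its change in bond order at the transition state, and C3-H4 has made 75% of its change in bond order. For the hydrogen H1 it finds that C1-H1 has made 19% of its change in bond order, and C8-H1 has made 16% of its change in bond order. Between the two transfers: N4-H4 is further along than C1-H1 at the transition state, and C3-H4 is further along than C8-H1 at the transition state. Within the transfer of H1: the blind forecast that C1-H1 would be further along than C8-H1 at the transition state stays open: the calculation does not settle it.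

Where does the charge sit in this picture? The calculation puts 0.45 e on C8 at the transition state and -0.46 e on C3. The hydrogen between the two carbons carries 0.04 e on H1.

Which side does the saddle point look like? Averaged over the ring, the four forming and breaking bonds have made 47% of their change in bond order on average, and the transition state is central.

How high is the barrier? For what follows, energies are given in electronic energy at B3LYP-D3/TZVP in the gas phase, unless something else is named, and a barrier is counted from the reactant as the data set optimised it on its own. The saddle point and the energies, at B3LYP-D3/TZVP, come from the RGD1 data set, which assigned the saddle point to this reaction with a trained classifier and reports no path followed from it at a DFT level; ours, on the data set's geometries, are the bond orders and charges, at B3LYP-D3(BJ)/def2-SVP. The calculation gives a barrier of 57.3 kcal/mol in electronic energy at B3LYP-D3/TZVP in the gas phase (above the reactant as the data set optimised it on its own). On this height: the blind forecast of 32.0 kcal/mol for the barrier in electronic energy at B3LYP-D3/TZVP in the gas phase (above the reactant as the data set optimised it on its own) lies 25.3 kcal/mol under the calculated value.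

How do the two sides compare? The calculation gives a reaction energy in electronic energy at B3LYP-D3/TZVP in the gas phase (between the molecules of the two sides, each as the data set optimised it on its own) that comes to -18.2 kcal/mol. For the way back it gives a 75.5 kcal/mol reverse barrier in electronic energy at B3LYP-D3/TZVP in the gas phase (above the product as the data set optimised it on its own).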